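The forecaster's first thought came from this one line, and you have the same line in front of you: `COC(=O)[C:9]#[N+:4][N-:5]C.COCC[C:3]#[CH:2]>>COCC[c:3]1[n:5](C)[n:4][c:9](C(=O)OC)[cH:2]1`. The forecaster reasoned that both new bonds would form in one transition state and that closing the ring would release a large amount of energy. As drawn, from left to right, this step is a 1,3-dipolar cycloaddition of a nitrile imine to an alkyne. Who is who here? Partner A is `C[N-:5][N+:4]#[C:9]C(=O)OC`, which bears N4, N5 and C9, and partner B is `[CH:2]#[C:3]CCOC`, which bears C2 and C3.

Read the labels with me before going on. In partner A, C9 carries the ester group and is joined to N4. N4 is joined to N5, and N5 carries the methyl group. In partner B, C2 is the terminal carbon with its hydrogen, and C3 carries a chain that ends in a methoxy group. Two bonds form, C9-C2 and N5-C3, and you can trace the ring of five atoms in the product: C9, N4, N5, C3 and C2.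

What did the forecaster make of these structures? The forecaster concluded that so large a release of energy would make the transition state early. The forecaster expected both forming bonds to be still long at the saddle point. What about the two ends of the dipole? The forecaster judged that the ester group would make C9 the electrophilic end and that the exposed terminal carbon C2 would suit that end. N5 was thought to be the softer end of the dipole. The forecaster pictured it approaching C3 from farther away. The forecaster expected the nitrogen-carbon distance to be noticeably longer than the carbon-carbon distance. And the height of the climb? The forecaster argued that the frontier orbitals of the dipole and the alkyne would lie close to each other. It reasoned that the ester group would further lower the accepting orbital of the dipole. It reasoned from these points to a single figure for the barrier.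

Now set the calculation beside all this, one item at a time. The calculation locates a saddle point with a single imaginary frequency of 339i cm-1. The path has a single stage. How far apart are the reacting atoms at that point? Take the carbon end of the dipole to begin with: the optimised structure has C9-C2 at 2.25 Å at the transition state. The forecast of 2.18 Å for C9-C2 proved 0.07 Å too short, which counts as a hit. Now look at the nitrogen end, where you find N5-C3 at 2.59 Å. The forecast of 2.55 Å for N5-C3 proved 0.04 Å too short, which counts as a hit. For scale, put beside these distances C9-C2 at 1.42 Å at the product end of the path and N5-C3 at 1.37 Å.

Distances alone leave a question open: how far have the bonds come? By bond order is meant the Wiberg bond order in the IAO basis, by charge the IAO charge, at B3LYP-D3(BJ)/def2-SVP. The saddle point carries a C9-C2 bond order of 0.24 at the transition state and an N5-C3 bond order of 0.13. C9-C2 stands at 18% of its change in bond order, and N5-C3 stands at 10% of its change in bond order. On average the two forming bonds stand at 14% of their change in bond order. The blind forecast that the transition state would be early holds: the saddle point is early.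

Now for the energies, and you need their terms of reference: unless something else is named, barriers are counted from the separated molecules and given in electronic energy, in the gas phase, at ωB97M-V/def2-TZVP//B3LYP-D3(BJ)/def2-SVP. What does it cost to bring the partners into this shape, and what comes back? The 11.5 kcal/mol of electronic energy to distort partner A, the 5.4 kcal/mol of electronic energy to distort partner B and the electronic interaction energy of -14.9 kcal/mol between them add up to the barrier of 2.0 kcal/mol in electronic energy above the separated molecules at B3LYP-D3(BJ)/def2-SVP in the gas phase. And the step as a whole? Its balance is a reaction energy that comes to -117.1 kcal/mol in electronic energy between the separate, relaxed molecules of the two sides at ωB97M-V/def2-TZVP//B3LYP-D3(BJ)/def2-SVP in the gas phase. How high is the climb, then? One set of structures, the saddle point and the minima on both sides as optimised at B3LYP-D3(BJ)/def2-SVP, gives a barrier in electronic energy above the separated molecules in the gas phase of 2.0 kcal/mol at B3LYP-D3(BJ)/def2-SVP, 10.4 kcal/mol at B3LYP/6-31G(d), 7.0 kcal/mol at B3LYP-D3(BJ)/def2-TZVP and 8.6 kcal/mol at ωB97M-V/def2-TZVP. The blind forecast of 10.0 kcal/mol for the barrier in electronic energy above the separated molecules at ωB97M-V/def2-TZVP//B3LYP-D3(BJ)/def2-SVP in the gas phase proved 1.4 kcal/mol too high, which counts as a hit.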